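Question: how high does the barrier of the step below come out at each of four levels of theory, and how far does each value lie from the value at the level that supplied the geometries?

On the left of `CC(=O)O[C:5](=[CH2:6])[CH2:9][O:2][S@@:1](=O)c1ccccc1>>CC(=O)O[C:5]([CH2:6][S:1](=O)(c1ccccc1)=[O:2])=[CH2:9]`, C5 carries the oxygen of an acetate group and stands between two carbons: C6, a methylene end joined to C5 by a double bond, and C9, a methylene group bonded to O2. O2 is bonded to S1, and S1 also bears a phenyl ring and a further oxygen, drawn with a double bond. On the right, S1 carries both oxygens and the phenyl ring, its new bond goes to C6, and C9 is now the methylene end. The acetate group stays on C5. C6-S1 forms and C9-O2 breaks. In the same step, C5-C9 rises to a double bond, C6-C5 drops to a single bond, and O2-S1 rises to a double bond.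

The step drawn here, read from left to right, is a [2,3] rearrangement of an allyl sulfinate to an allyl sulfone.

The saddle point of this step and the minima on both sides were optimised at B3LYP-D3(BJ)/def2-SVP in the gas phase. At the saddle point the reacting atoms C6, C5, C9, O2 and S1 form a ring of five atoms. The three other levels, B3LYP-D3(BJ)/def2-TZVP, M06-2X/6-311+G(d,p) and M06-2X/def2-TZVP, are single points on those geometries.

What barrier does each level give for this saddle point? What reaction energy goes with it? And how far from the value of the optimising level does each of the other barriers lie?

Energies are given in electronic energy at B3LYP-D3(BJ)/def2-SVP in the gas phase and a barrier is counted from the reactant at its lowest located minimum, unless something else is named. The optimising level yields a barrier of 40.6 kcal/mol in electronic energy above the reactant at its lowest located minimum at B3LYP-D3(BJ)/def2-SVP in the gas phase. Next comes a barrier of 33.5 kcal/mol in electronic energy above the reactant at its lowest located minimum at B3LYP-D3(BJ)/def2-TZVP//B3LYP-D3(BJ)/def2-SVP in the gas phase. The third level in the series brings a barrier of 48.0 kcal/mol in electronic energy above the reactant at its lowest located minimum at M06-2X/6-311+G(d,p)//B3LYP-D3(BJ)/def2-SVP in the gas phase. The fourth brings a barrier of 43.4 kcal/mol in electronic energy above the reactant at its lowest located minimum at M06-2X/def2-TZVP//B3LYP-D3(BJ)/def2-SVP in the gas phase.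

Now the two ends of the step. The optimising level yields a 2.3 kcal/mol reaction energy in electronic energy between the reactant and the product, each at its lowest located minimum at B3LYP-D3(BJ)/def2-SVP in the gas phase. Next comes a -12.0 kcal/mol reaction energy in electronic energy between the reactant and the product, each at its lowest located minimum at B3LYP-D3(BJ)/def2-TZVP//B3LYP-D3(BJ)/def2-SVP in the gas phase. The third level in the series brings a 0.5 kcal/mol reaction energy in electronic energy between the reactant and the product, each at its lowest located minimum at M06-2X/6-311+G(d,p)//B3LYP-D3(BJ)/def2-SVP in the gas phase. The fourth brings a -9.8 kcal/mol reaction energy in electronic energy between the reactant and the product, each at its lowest located minimum at M06-2X/def2-TZVP//B3LYP-D3(BJ)/def2-SVP in the gas phase.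

Now the barriers are set against the level that supplied the geometries, in the same order of levels. For the second level, with B3LYP-D3(BJ)/def2-SVP as the reference, B3LYP-D3(BJ)/def2-TZVP//B3LYP-D3(BJ)/def2-SVP gives a barrier, counted from the reactant at its lowest located minimum, that is 7.1 kcal/mol lower, in electronic energy in the gas phase. For the third level in the series, with B3LYP-D3(BJ)/def2-SVP as the reference, M06-2X/6-311+G(d,p)//B3LYP-D3(BJ)/def2-SVP gives a barrier, counted from the reactant at its lowest located minimum, that is 7.4 kcal/mol higher, in electronic energy in the gas phase. And for the fourth, with B3LYP-D3(BJ)/def2-SVP as the reference, M06-2X/def2-TZVP//B3LYP-D3(BJ)/def2-SVP gives a barrier, counted from the reactant at its lowest located minimum, that is 2.8 kcal/mol higher, in electronic energy in the gas phase.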